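Here is the problem as it is set. We take the rearrangement `C[O:7][C@@H:6](O)[N:2](O)[OH:3]>>C[O:7][N:2](O)[CH:6](O)[OH:3]`, in which one molecule gives one molecule. The convention for the answer: unless something else is named, an energy here is an electronic energy at B3LYP-D3/TZVP in the gas phase, and a barrier is counted from the reactant as the data set optimised it on its own. The saddle point and the energies, at B3LYP-D3/TZVP, come from the RGD1 data set, which assigned the saddle point to this reaction with a trained classifier and reports no path followed from it at a DFT level; ours, on the data set's geometries, are the bond orders and charges, at B3LYP-D3(BJ)/def2-SVP. We are asked how high the barrier is, and how N2-O7 and C6-O3 compare at the saddle point in how much of their change they have made.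

Let us read the drawing. In the reactant `C[O:7][C@@H:6](O)[N:2](O)[OH:3]`, carbon C6 carries the methoxy oxygen O7 and a hydroxyl group, and it is bonded to nitrogen N2. N2 carries two hydroxyl groups, one of them with oxygen O3. In the product `C[O:7][N:2](O)[CH:6](O)[OH:3]`, O7 sits on N2 and O3 sits on C6. The carbon-nitrogen link between C6 and N2 is drawn the same on both sides. So four bonds change. N2-O7 forms and C6-O3 forms. N2-O3 breaks and C6-O7 breaks. The reacting atoms C6, O7, N2 and O3 make a ring of four at the transition state.

What would we say with no computer at hand? The forecaster reasoned that two sigma bonds breaking and two forming in so small a ring is orbitally demanding. It thought that the migrating oxygens would be poorly accommodated as bridges. It argued that the hydroxyl on carbon and the lone pair on nitrogen could soften developing positive character, so the barrier should be high without being extreme. For the geometry, the forecaster pictured both bonds from nitrogen to oxygen as long and close to equal, and it expected the breaking one to be slightly the shorter.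

Now the energy. For the climb the calculation gives a barrier of 63.5 kcal/mol in electronic energy at B3LYP-D3/TZVP in the gas phase (above the reactant as the data set optimised it on its own). On the barrier: the blind forecast of 45.0 kcal/mol for the barrier in electronic energy at B3LYP-D3/TZVP in the gas phase (above the reactant as the data set optimised it on its own) lies 18.5 kcal/mol under the calculated value. Between the two sides the calculation gives a reaction energy of -6.5 kcal/mol in electronic energy at B3LYP-D3/TZVP in the gas phase (between the molecules of the two sides, each as the data set optimised it on its own). For the way back it gives a reverse barrier of 70.0 kcal/mol in electronic energy at B3LYP-D3/TZVP in the gas phase (above the product as the data set optimised it on its own).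

Next, the ring itself. The calculated saddle point has N2-O7 at 1.97 Å and C6-O3 at 1.94 Å and N2-O3 at 2.24 Å and C6-O7 at 1.77 Å at the transition state. On the forming bond at nitrogen: the forecast of 2.00 Å for N2-O7 is 0.03 Å longer than the calculated value and counts as a hit. On the breaking bond at nitrogen: the forecast of 1.95 Å for N2-O3 is 0.29 Å shorter than the calculated value.

Lengths of different kinds of bond are awkward to set side by side, so we turn to bond orders. A word on what they mean here: the bond orders are of Wiberg's kind, in the IAO basis and the charges are IAO charges, at B3LYP-D3(BJ)/def2-SVP on the data set's geometries. For the two breaking bonds, the bond order of N2-O3 at the transition state, 0.20, is smaller than that of C6-O7, 0.46. In shares of the change, N2-O3 has made 83% of its change in bond order at the transition state, and C6-O7 has made 53% of its change in bond order. For the two forming bonds, the bond order of N2-O7 at the transition state, 0.36, and that of C6-O3, 0.36, are about the same. Their shares: N2-O7 has made 35% of its change in bond order at the transition state, and C6-O3 has made 35% of its change in bond order. Across the ring, the four forming and breaking bonds have made 51% of their change in bond order on average, and the saddle point is central. The spread among the four is expressed by a synchronicity of 0.79 at the transition state. What does the departing hydroxyl oxygen look like there? The calculation puts a charge of -0.75 e on O3 at the transition state, next to a charge of 0.38 e on C6.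

The answer: a barrier of 63.5 kcal/mol in electronic energy at B3LYP-D3/TZVP in the gas phase (above the reactant as the data set optimised it on its own); N2-O7 and C6-O3 equally far along at the transition state.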